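I write both down before I reason about either. First reaction: `C[C:13](N)=[CH2:2].[H]/N=N\[CH:8]=N/[H]>>[H]/N=N\[C:8](=N\[H])[CH2:2][CH:13](C)N`. Second reaction: `[O:11]=[N+:12]=[CH-:6].O=[C:10]=[NH:5]>>O=[c:10]1[cH:6][n:12][o:11][nH:5]1`.

I take the first reaction now. Its left side holds a small alkene and an open chain of three nitrogens around one carbon. I start with the alkene. A terminal methylene carbon, C2, is double-bonded to C13. C13 carries a methyl group and an amino group. Next comes the chain, which I read outward from C8. C8 carries the hydrogen H8. It has a double bond to a nitrogen that bears a hydrogen. It also has a single bond to a second nitrogen. That second nitrogen is double-bonded to a third, and the third bears a hydrogen.

Now the bonds, one at a time. C8-H8 breaks. C13-H8 forms. C2-C8 forms. C13-C2 drops to a single bond. That is my count: two bonds form, one breaks, and the alkene's double bond is gone. I follow H8 and find it on C13 at the end. I follow C8 and see it give up H8 and take on C2. At the transition state the reacting atoms C13, C2, C8 and H8 form a ring of four atoms.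

What is on the right? The nitrogens of the chain are all still in place, with their double bonds and their hydrogens. C2 still has its two hydrogens and is now a methylene bridge between C8 and C13. C13 now carries the methyl group, the amino group and the former H8. I commit to that picture: an open chain, longer by a carbon skeleton, with a new carbon-carbon bond in it.

All barriers here stand at ωB97M-V/def2-TZVP on geometries from B3LYP-D3(BJ)/def2-SVP in the gas phase; each barrier is counted from the separated molecules. Temperature 298.15 K; zero-point and thermal terms from a frequency calculation at B3LYP-D3(BJ)/def2-SVP. The barrier of the first reaction, kind by kind, in kcal/mol: 40.3 (electronic energy), 40.7 (with zero-point energy), 39.6 (enthalpy), 53.4 (free energy, harmonic, 1 atm), 51.7 (free energy, low modes after Grimme, 1 M).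

I turn to the second reaction and read its left side the same way. One species there is a three-atom chain with formal charges. C6 bears a hydrogen and a negative formal charge. N12 bears a positive formal charge and stands between C6 and O11, double-bonded to both. The other species is a short cumulated row. N5 bears a hydrogen and is double-bonded to C10, and C10 is double-bonded to an oxygen as well.

Which bonds are new? C10-C6 forms. N5-O11 forms. I count two bonds formed and none broken. The two new bonds join the ends of the charged chain to the ends of the pair N5 and C10. The right side is a ring of five atoms: C10, C6, N12, O11 and N5. I go round it once to be sure. C6 is now bonded to C10 and N12. O11 is now bonded to N12 and N5. At the transition state the reacting atoms likewise form a ring of five atoms. N5-C10 and O11-N12 are drawn double on the left and stand as ring bonds on the right. The formal charges of the left side are absent on the right, where everything is drawn neutral. C10 keeps its oxygen outside the ring, and the hydrogens on C6 and N5 stay where they were.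

For the second reaction, in kcal/mol: 43.3 in electronic energy, 45.0 with zero-point energy, 43.5 as an enthalpy, 55.0 as a free energy (harmonic, 1 atm), 53.2 as a free energy (low modes after Grimme, 1 M). At 298.15 K a move of the standard state from 1 atm to 1 M takes 1.9 kcal/mol (RT ln 24.46) off both free-energy barriers: two molecules become one saddle point in each reaction. Apart from the standard state, the last step moves the first reaction's barrier by about +0.2 and the second's by about 0.0 kcal/mol: the low modes' treatment after Grimme.

Back to the drawings, with both in view. Each reaction makes a new carbon-carbon bond. The first reaction ends in an open chain and the second reaction ends in a ring. Formal charges appear on the left of the second reaction, and the first reaction is drawn neutral from start to end. A methyl group and an amino group sit on the alkene of the first reaction, and the second reaction carries neither. Now I look at where the bonds to hydrogen sit. One hydrogen in the first reaction passes from carbon to carbon, and in the second reaction each hydrogen keeps its atom. Read across the drawings, in the first reaction a hydrogen is among the atoms whose bonds form or break, in the second reaction none is; both start from two molecules and end as one; the two are paired because their electronic barriers lie within 5.0 kcal/mol, their heavy atoms within three, they share no molecule and are not of one class. In electronic energy the second reaction's barrier is the higher by 3.0 kcal/mol, in free energy (low modes after Grimme, 1 M) by 1.5 kcal/mol: the gap has shrunk by 1.5 kcal/mol. Zero-point energy changes the first reaction's barrier less the second's by -1.3, the step to enthalpy by +0.4, the step to free energy by +2.3 and the last step by +0.1 kcal/mol; a plus raises the first reaction's barrier against the second's. Of the four steps the step to free energy moves the gap most; in 42 of every 100 pairs of this kind (a hydrogen at the changing bonds in one reaction alone; both from two molecules to one) chosen as this one is, computed alike, in which one step leads at all, the same step leads; what the step to free energy gives, zero-point energy takes back in part. Going from enthalpy to free energy (harmonic, 1 atm) moves the first reaction's barrier by +13.8 and the second reaction's by +11.5 kcal/mol: the first reaction's step is the higher by 2.3 kcal/mol. The first reaction's step from enthalpy to free energy (harmonic, 1 atm), +13.8 kcal/mol, by its parts: +10.8 from translation, +5.6 from rotation, -2.6 kcal/mol from vibrations. Of the second reaction's step of +11.5 kcal/mol from enthalpy to free energy (harmonic, 1 atm), translation gives +10.5, rotation +2.1, the vibrations -1.1 kcal/mol. The gap between the two steps comes from the motion of whole molecules (translation and rotation), 3.8 kcal/mol; 1.5 kcal/mol of it is taken back by the vibrations; the larger of the two differences comes from the motion of whole molecules in 82 of 100 pairs of this kind in which this step leads. As in 67 of 100 pairs of this kind, the reaction with a hydrogen among the atoms whose bonds form or break has the lower zero-point step; this share is counted over all pairs of the kind, and asks only which zero-point step is the lower.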